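In the reaction `N[C@@H:6]1[O:7][CH2:5][C@H:8]1O>>N[CH:6]=[O:7].O[CH:8]=[CH2:5]`, the reactant carries an amino group on C6 and a hydroxyl group on C8, the ring carbon bonded to C6. Sorted by what happens to the bonds, this step stands with steps that start from one molecule, from two public data sets, recomputed alike, in which likewise a carbon-carbon bond breaks, a carbon-oxygen bond breaks, a carbon-carbon single bond becomes a double bond and a carbon-oxygen single bond becomes a double bond. In the steps of one class the same bonds change and the same ones share an atom; the members have at most 9 non-hydrogen atoms. The reactant `N[C@@H:6]1[O:7][CH2:5][C@H:8]1O` is an oxetane, a saturated four-membered ring of one oxygen and three carbons, and the ring runs from C6 through O7 and C5 to C8 and back to C6. C6 bears two heteroatoms, the ring oxygen O7 and the amino nitrogen, along with one hydrogen. C8 bears the hydroxyl group and one hydrogen, and C5 is a methylene carbon between O7 and C8. Two ring bonds break, C6-C8 and C5-O7, and these two share no atom. Each of the other two ring bonds, C6-O7 and C8-C5, rises to a double bond. The products are two molecules: formamide, `N[CH:6]=[O:7]`, with C6 as a carbonyl carbon bearing the amino group, and the enol ethenol, `[CH2:5]=[CH:8]O`, with the hydroxyl group on C8 at the double bond to the methylene end C5. The geometries come from B3LYP-D3(BJ)/def2-SVP; the barriers, electronic energies in the gas phase, count from the minimum at the reactant end of the path. From B3LYP/def2-SVP to B3LYP-D3(BJ)/def2-SVP this step's barrier goes from 48.9 kcal/mol to 48.8 kcal/mol: by -0.1 kcal/mol. Of its class 99 steps are computed alike: for them that move has a median of -0.5 kcal/mol, and eight of ten lie between -0.8 kcal/mol and -0.2 kcal/mol: this step lies over the upper end of that span. The barrier at B3LYP/def2-SVP with the class's median added came within 0.3 kcal/mol of the barrier at B3LYP-D3(BJ)/def2-SVP in eight of ten or more of these steps: allow for as much on a next step of the class. Left as it stands, this step's 48.9 kcal/mol at B3LYP/def2-SVP lies 0.1 kcal/mol from its barrier at B3LYP-D3(BJ)/def2-SVP; with the median added the sum reads 48.4 kcal/mol and misses by 0.4 kcal/mol: outside the allowance; on this step the median added makes the miss larger, not smaller. This step belongs to the 99 steps counted.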